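We start with what the forecaster had in front of it: the structures, the bonds that change, the level and the medium. It had no number from the calculation, and we keep that in mind as we work along the board. Let us draw the step: `FC(F)[C:1]([C:2]1=[C:4]([CH3:3])CCCC1)=[O:5]>>FC(F)/[C:1](=[C:2]1\CCCC[C:4]1=[CH2:3])[OH:5]`. The step drawn here, read from left to right, is a [1,5] sigmatropic shift of hydrogen from a methyl group, cis to the carbonyl group, to the oxygen of an enone or enal, giving a dienol.

Let us read the drawing slowly. The reactant `[CH3:3][C:4]1=[C:2]([C:1](=[O:5])C(F)F)CCCC1` has a ring of six carbon atoms, and that ring holds one double bond, between C2 and C4. C4 bears the methyl carbon C3, and C2 bears the carbonyl carbon C1. C1 holds O5 and a difluoromethyl group. H3 is one of the three hydrogens on C3. The drawing settles two bonds to hydrogen: H3-C3 breaks and H3-O5 forms. Along the chain between them, C3-C4 rises to a double bond, C4-C2 drops to a single bond, C2-C1 rises to a double bond, and C1-O5 drops to a single bond. The product `[CH2:3]=[C:4]1CCCC/[C:2]1=[C:1](/[OH:5])C(F)F` carries a methylene end on C4 and a hydroxyl on C1.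

What would somebody expect from this alone? The forecaster reasoned that a methyl bond had to break, and mistook it for an ordinary unactivated one, when H3-C3 is in fact allylic. It reasoned that the reorganization had to run through the whole conjugated chain. The forecaster judged such an unassisted step to be costly. The forecaster argued that the two effects of the difluoromethyl group would roughly cancel. The forecaster reasoned that the ketone should be the more stable tautomer. From that it inferred that the transition state should lie late. The forecaster pictured H3 closer to O5 than to C3. It expected H3-C3 to be considerably stretched and H3-O5 to be fairly short already.

Now we turn to the calculation. What follows is electronic energy at ωB97M-V/def2-TZVP on geometries from B3LYP-D3(BJ)/def2-SVP in the gas phase, with each barrier counted from the minimum at the reactant end of the path, wherever nothing else is named. For the step from `CC1=C(C(=O)C(F)F)CCCC1` to `C=C1CCCC/C1=C(/O)C(F)F` the calculation gives a reaction energy of 9.9 kcal/mol in electronic energy between the minima at the two ends of the path at ωB97M-V/def2-TZVP//B3LYP-D3(BJ)/def2-SVP in the gas phase. How high is the pass between them? The climb comes out as a 30.1 kcal/mol barrier in electronic energy above the minimum at the reactant end of the path at ωB97M-V/def2-TZVP//B3LYP-D3(BJ)/def2-SVP in the gas phase. The blind forecast of 38.0 kcal/mol for the barrier in electronic energy above the minimum at the reactant end of the path at ωB97M-V/def2-TZVP//B3LYP-D3(BJ)/def2-SVP in the gas phase lies 7.9 kcal/mol over the calculated value.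

Let us put the moving hydrogen on the board. On the carbon side we begin with H3-C3 measuring 1.09 Å at the reactant end of the path. Moving along the path, the optimised structure has H3-C3 measuring 1.39 Å at the transition state. The forecast of 1.38 Å for H3-C3 is 0.01 Å shorter than the calculated value and counts as a hit. We turn to the oxygen, where the same structure has H3-O5 measuring 1.25 Å. The forecast of 1.22 Å for H3-O5 is 0.03 Å shorter than the calculated value and counts as a hit. Carrying on along the path, we find H3-O5 measuring 0.97 Å at the product end of the path.

Next comes the electronic side of the picture, and it needs one convention. Charges are IAO charges and bond orders are Wiberg bond orders in the IAO basis, at B3LYP-D3(BJ)/def2-SVP. The moving hydrogen carries a charge of 0.16 e on H3 at the reactant end of the path, and then a charge of 0.27 e on H3 at the transition state. The carbon it leaves has a charge of -0.40 e on C3 at the reactant end of the path, and then a charge of -0.45 e on C3 at the transition state. The oxygen it reaches shows a charge of -0.40 e on O5 at the reactant end of the path, and then a charge of -0.43 e on O5 at the transition state.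

What about the bonds themselves? The two bonds to the moving hydrogen appear as H3-C3 with a bond order of 0.43 and H3-O5 with a bond order of 0.42. Two bonds of the chain appear as C3-C4 with a bond order of 1.38 and C2-C1 with a bond order of 1.39. The other two bonds of the chain appear as C4-C2 with a bond order of 1.32 and C1-O5 with a bond order of 1.38.

How far has each of the two bonds to hydrogen come? H3-C3 stands at 56% of its change in bond order. H3-O5 stands at 51% of its change in bond order. H3-C3 and H3-O5 are about equally far along at the transition state. The calculation also has a synchronicity of 0.95 at the transition state. The path runs in one stage. On average the two forming and breaking bonds stand at 54% of their change in bond order at the transition state. The blind forecast that the transition state would be late does not hold: the saddle point is central.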